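Start at the reactant end of the path, with every bond still as drawn and the whole step in front of you: `CC(C)(C)[C:5](=[CH2:6])[CH2:8][O:3][S@@:4](C)=O>>CC(C)(C)[C:5]([CH2:6][S@:4](C)(=O)=[O:3])=[CH2:8]`. The step drawn here, read from left to right, is a [2,3] rearrangement of an allyl sulfinate to an allyl sulfone.

Read the left side with me. C5 carries the tert-butyl group and is joined by a double bond to the methylene carbon C6. Its third neighbour is the methylene carbon C8, which is bonded to O3. O3 is bonded in turn to the sulfur atom S4, and S4 also holds a methyl group and a second oxygen atom. Now the right side, where you find S4 bonded to C6 and to two oxygen atoms besides its methyl group, and C8 as the methylene end of a double bond at C5.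

Compare the two sides and you can name the changes yourself. C6-S4 forms. C8-O3 breaks. C5-C8 rises to a double bond, C6-C5 drops to a single bond, and O3-S4 rises to a double bond. The reacting atoms C5, C6, C8, O3 and S4 form a ring of five atoms at the transition state.

You will need two conventions from here on. The bond orders are of Wiberg's kind, in the IAO basis and the charges are IAO charges. Barriers are counted from the minimum at the reactant end of the path; unless something else is named they are given in electronic energy, in the gas phase, at B3LYP-D3(BJ)/def2-SVP.

Keep your eye on the two bonds drawn as forming and breaking, C6-S4 and C8-O3. 3% into the stretch of the path in which the bonds change, the electronic energy at B3LYP-D3(BJ)/def2-SVP in the gas phase stands at 19.2 kcal/mol above the minimum at the reactant end of the path; C6-S4 is 2.70 Å long (bond order 0.04), C8-O3 is 1.58 Å long (0.84).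

Where does the transition state lie? The transition state lies at 35% of the stretch of the path in which the bonds change. How high is that saddle point? The climb comes out as a 35.3 kcal/mol barrier in electronic energy above the minimum at the reactant end of the path at B3LYP-D3(BJ)/def2-SVP in the gas phase. The same saddle point gives a 36.0 kcal/mol barrier in electronic energy above the minimum at the reactant end of the path at ωB97M-V/def2-TZVP//B3LYP-D3(BJ)/def2-SVP in the gas phase.

And how far have the two bonds come at the transition state? The two forming and breaking bonds have made 46% of their change in bond order at the transition state, on average: by that measure (under 40% early, over 60% late) it is central; where it lies on the way, in per cent of the stretch, is another measure. Which of the two stands further on there? C8-O3 is further along than C6-S4 at the transition state. Do the two bonds change together or one after the other? Along the path C6-S4 lags behind C8-O3. At which points of the way does each reach its midpoint? C8-O3 is half changed at 27% of the stretch of the path in which the bonds change, and C6-S4 is half changed at 54% of that stretch. Along the path the bonds change in one stage.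

Back to C6-S4 and C8-O3. 98% into the stretch of the path in which the bonds change, the electronic energy at B3LYP-D3(BJ)/def2-SVP in the gas phase stands at 13.0 kcal/mol above the minimum at the reactant end of the path; C6-S4 is 1.95 Å long (bond order 0.68), C8-O3 is 2.72 Å long (0.02). At 98% of that stretch the path is not yet at its end: the energy there lies 9.3 kcal/mol above the minimum at the product end of the path. The calculation finds a reaction energy in electronic energy between the minima at the two ends of the path at B3LYP-D3(BJ)/def2-SVP in the gas phase that comes to 3.7 kcal/mol. Oxidised sulfur needs a larger basis than def2-SVP. With the geometries unchanged, a better level, ωB97M-V/def2-TZVP, gives this step a reaction energy of -10.9 kcal/mol. In electronic energy the step is therefore downhill, not uphill.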